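In `CO[C:2](=[O:7])[CH-:8][N+:5]#[C:4]c1ccccc1>>CO[c:2]1[o:7][c:4](-c2ccccc2)[n:5][cH:8]1` one bond has to be made, C4-O7, and none has to be broken. The drawn reactant is an open chain: O7 is the carbonyl oxygen on C2, C2 is bonded to C8, C8 to N5 and N5 to C4, which carries the phenyl group. C8 bears the formal negative charge and N5 the formal positive charge. Closing C4-O7 joins the two ends of this chain. The bonds inside the chain are redrawn in the same step: C2-O7 drops to a single bond, C8-C2 rises to a double bond, and C4-N5 drops from a triple to a double bond. The product `COc1cnc(-c2ccccc2)o1` has a five-membered ring and no formal charges. As drawn, from left to right, this step is a ring closure of a C-acyl nitrile ylide to an oxazole.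

How high is the saddle point between these two structures? And when one number is quoted for it, which kind of energy does that number hold, and from which zero is it counted? Throughout this account, energies are given in electronic energy at ωB97M-V/def2-TZVP//B3LYP-D3(BJ)/def2-SVP in the gas phase and a barrier is counted from the reactant at its lowest located minimum, unless something else is named. On that convention the step has a barrier of 6.2 kcal/mol at ωB97M-V/def2-TZVP//B3LYP-D3(BJ)/def2-SVP in the gas phase, in electronic energy, above the reactant at its lowest located minimum.

The kinds of energy can now be taken one at a time. Zero-point energy comes in next, and the calculation places the step at a barrier of 5.9 kcal/mol at ωB97M-V/def2-TZVP//B3LYP-D3(BJ)/def2-SVP in the gas phase, in electronic energy with zero-point energy, above the reactant at its lowest located minimum. For comparison, at B3LYP-D3(BJ)/def2-SVP in the gas phase, electronic energy with zero-point energy in place of electronic energy moves the barrier, counted from the reactant at its lowest located minimum, by 0.3 kcal/mol: the two values count as about the same. The enthalpy entry is a barrier of 5.3 kcal/mol at ωB97M-V/def2-TZVP//B3LYP-D3(BJ)/def2-SVP in the gas phase, in enthalpy, above the reactant at its lowest located minimum. Beside it, at B3LYP-D3(BJ)/def2-SVP in the gas phase, enthalpy in place of electronic energy moves the barrier, counted from the reactant at its lowest located minimum, by 0.9 kcal/mol: the two values count as about the same.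

The next quantity is the one that enters the rate constant of transition state theory: the reversible work, at constant temperature and pressure, of bringing the starting structure to the saddle point. For this step the computed value is a barrier of 6.8 kcal/mol at ωB97M-V/def2-TZVP//B3LYP-D3(BJ)/def2-SVP in the gas phase, in free energy (harmonic, 1 atm), above the reactant at its lowest located minimum. The treatment of the low modes leads to a barrier of 6.5 kcal/mol at ωB97M-V/def2-TZVP//B3LYP-D3(BJ)/def2-SVP in the gas phase, in free energy (low modes after Grimme, 1 atm), above the reactant at its lowest located minimum. The standard state is the remaining choice, and it yields a barrier of 6.8 kcal/mol at ωB97M-V/def2-TZVP//B3LYP-D3(BJ)/def2-SVP in the gas phase, in free energy (harmonic, 1 M), above the reactant at its lowest located minimum. With the low modes treated in the same way, the entry is a barrier of 6.5 kcal/mol at ωB97M-V/def2-TZVP//B3LYP-D3(BJ)/def2-SVP in the gas phase, in free energy (low modes after Grimme, 1 M), above the reactant at its lowest located minimum.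

From where is the count taken? The drawn step has one reactant molecule, so there are no two partners to separate. The minimum at the reactant end of the path is a starting point of its own, and from it the calculation finds a barrier of 6.2 kcal/mol at ωB97M-V/def2-TZVP//B3LYP-D3(BJ)/def2-SVP in the gas phase, in electronic energy, above the minimum at the reactant end of the path.

The path ends at the ring. The step has a -22.9 kcal/mol reaction energy at B3LYP-D3(BJ)/def2-SVP in the gas phase, in electronic energy, between the minima at the two ends of the path. It also has a -29.4 kcal/mol reaction energy at ωB97M-V/def2-TZVP//B3LYP-D3(BJ)/def2-SVP in the gas phase, in electronic energy, between the minima at the two ends of the path.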